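The bonds that have to be made and broken carry their atom labels in the reaction as drawn: `CC[c:4]1o[cH:5][cH:6][cH:9]1.N#C/[CH:1]=[CH:7]/Cl>>CC[C@:4]12O[C@H:5]([CH:6]=[CH:9]1)[C@H:7](Cl)[C@H:1]2C#N`. The step drawn here, read from left to right, is a Diels-Alder reaction.

Two bonds form, C4-C1 and C5-C7, and four others change order. One molecule, `CC[c:4]1[cH:9][cH:6][cH:5]o1`, is a furan: a five-membered ring of one oxygen and four carbons, drawn with double bonds C4-C9 and C6-C5 and a single bond C9-C6. The ring oxygen is bonded to C4 and C5, the two ring carbons that take up the new bonds. C4 bears the ethyl group, while C5, C6 and C9 each bear a hydrogen. The other molecule, `N#C/[CH:1]=[CH:7]/Cl`, is an alkene whose one carbon-carbon double bond is C1-C7. C1 bears the cyano group and a hydrogen, C7 bears chlorine and a hydrogen, and the cyano group and the chlorine stand trans across that double bond as drawn.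

C4-C9 drops to a single bond, C6-C5 drops to a single bond, C1-C7 drops to a single bond, and C9-C6 rises to a double bond. Neither molecule loses a bond outright. The product, `CC[C@@:4]12[CH:9]=[CH:6][C@@H:5](O1)[C@H:7](Cl)[C@H:1]2C#N`, is bicyclic: a new six-membered carbon ring runs through C4, C1, C7, C5, C6 and C9, and the oxygen bridges C4 and C5. C4 now bears the ethyl group, the oxygen, C1 and C9, and the drawn product has four stereocentres, at C4, C5, C1 and C7.

Gas phase, electronic energies, barriers from the separated molecules; the geometries come from B3LYP-D3(BJ)/def2-SVP. This step's barrier is 12.8 kcal/mol at B3LYP-D3(BJ)/def2-SVP and 17.3 kcal/mol at ωB97M-V/def2-TZVP: it moves by +4.5 kcal/mol. Of its class 3,831 steps are computed alike: for them that move has a median of +6.7 kcal/mol, and eight of ten lie between +4.2 kcal/mol and +8.0 kcal/mol: this step lies inside that span. In eight of ten or more of these steps the class's median, added to the barrier at B3LYP-D3(BJ)/def2-SVP, gave the barrier at ωB97M-V/def2-TZVP to within 2.5 kcal/mol: on a next step of the class computed alike allow for that much. This step's own sum, 19.5 kcal/mol, misses its barrier at ωB97M-V/def2-TZVP by 2.2 kcal/mol: within the allowance.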